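I begin with the drawing. The ethyl member is `CC/[CH:7]=[CH:9]/[CH:2]=[CH2:3].O=C[C:4](Cl)=[CH2:5]>>CC[C@H:7]1[CH:9]=[CH:2][CH2:3][C@@:4](Cl)(C=O)[CH2:5]1`. The diene carries its ethyl group on C7, one of its two end carbons. The other end, C3, is a methylene. The partner `[CH2:5]=[C:4](Cl)C=O` holds a chlorine and a formyl group on C4, and its C5 is a methylene. Two bonds form: C3-C4 and C7-C5. C2-C9 rises to a double bond. C3-C2, C9-C7 and C4-C5 each drop to a single bond. The product is a six-membered ring.

Now the one change. I replace the ethyl group with a trifluoromethyl group, and the diene becomes `[CH2:3]=[CH:2]/[CH:9]=[CH:7]/C(F)(F)F`. The partner stays as it was. The changed group sits directly on C7, an atom that gains a bond.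

What would that do? From these structures one would expect a reaction that runs on the diene donating electrons into a strongly electron-poor partner. An ethyl group should act as a mild donor and should help the diene meet that partner. A trifluoromethyl group should pull electron density out of the diene and should widen the energy mismatch with the partner. The forecaster expected the ethyl member to have the lower barrier and named a size for the gap.

Unless something else is named, an energy here is an electronic energy at ωB97M-V/def2-TZVP on geometries from B3LYP-D3(BJ)/def2-SVP in the gas phase and a barrier is counted from the separated molecules. The blind forecast that the ethyl member would have the lower barrier holds: the barrier in electronic energy above the separated molecules at ωB97M-V/def2-TZVP//B3LYP-D3(BJ)/def2-SVP in the gas phase for the trifluoromethyl member, 16.6 kcal/mol, is higher than that for the ethyl member, 15.4 kcal/mol. I read the step from the ethyl member to the trifluoromethyl member. The barrier in electronic energy above the separated molecules at ωB97M-V/def2-TZVP//B3LYP-D3(BJ)/def2-SVP in the gas phase of the trifluoromethyl member lies 1.2 kcal/mol above that of the ethyl member. As for the size, the blind forecast of 2.5 kcal/mol for the gap by which the ethyl member would lie below the other, both barriers taken in electronic energy above the separated molecules at ωB97M-V/def2-TZVP//B3LYP-D3(BJ)/def2-SVP in the gas phase, came out 1.3 kcal/mol too large, which counts as a hit.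

Next I open up the two transition states. Charges are IAO charges and bond orders are Wiberg bond orders in the IAO basis, at B3LYP-D3(BJ)/def2-SVP. C7 carries the changed group. I start with C7-C5 and then take C3-C4. C7-C5 at the transition state of the ethyl member, 2.05 Å, is shorter than C3-C4, 2.54 Å. I turn to the trifluoromethyl member: C3-C4 at the transition state of the trifluoromethyl member, 2.56 Å, is longer than C7-C5, 2.06 Å. Now I ask how far each bond has come, one member at a time. C7-C5 is further along than C3-C4 at the transition state of the ethyl member. Likewise, C7-C5 is further along than C3-C4 at the transition state of the trifluoromethyl member.

I set the two structures side by side. The two members are about the same in the C3-C4 distance, the C7-C5 distance, the charge on C3, the charge on C4 and the charge on C5, all at the transition state. One reacting atom is still open, and it is the carbon that bears the group. The charge on C7 at the transition state of the ethyl member, -0.08 e, is more positive than that at the transition state of the trifluoromethyl member, -0.16 e.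

Where on the path do these structures stand? The transition state is early in both members.

And where does the step end? The reaction energy in electronic energy between the separate, relaxed molecules of the two sides at ωB97M-V/def2-TZVP//B3LYP-D3(BJ)/def2-SVP in the gas phase for the ethyl member, -47.3 kcal/mol, is higher than that for the trifluoromethyl member, -49.8 kcal/mol.

One check remains, on the barriers from the geometry step. The barrier in electronic energy above the separated molecules at B3LYP-D3(BJ)/def2-SVP in the gas phase for the ethyl member, 8.6 kcal/mol, and that for the trifluoromethyl member, 8.7 kcal/mol, are about the same.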